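Start with what the drawings allow. The diene `[CH2:3]=[CH:1][C:6](=[CH2:4])C1CC1` carries a cyclopropyl group on its inner carbon C6. C4 is bonded directly to C6, while the other reacting end, C3, is bonded to C1. The alkene `N#C/[CH:5]=[CH:9]/Cl` carries a cyano group on C5 and a chlorine on C9, drawn trans to each other.

What has to happen to these two molecules? Two new carbon-carbon bonds form and a ring of six atoms closes. In every case C1-C6 rises to a double bond, while C3-C1, C6-C4 and C5-C9 drop to single bonds. Where, then, is the fork? It lies in which end meets which. On the para branch the new bonds are C3-C5 and C4-C9. The product of that branch is `N#C[C@H:5]1[CH2:3][CH:1]=[C:6](C2CC2)[CH2:4][C@@H:9]1Cl`, with C5 and C6 across the ring from each other. On the meta branch the new bonds are C3-C9 and C4-C5, with C4 standing between C5 and C6 in the ring. The product drawn for the endo meta path is `N#C[C@H]1CC(C2CC2)=CC[C@@H]1Cl`, and the one drawn for the exo meta path is `N#C[C@@H]1CC(C2CC2)=CC[C@H]1Cl`. These are mirror images, and each of the two paths gives both. Each branch splits once more, and with the same bonds its two paths go by the names endo and exo. That makes four paths from one pair of molecules.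

What could be guessed from the drawings alone? The forecaster reasoned that the cyclopropyl group would feed electron density into the diene. It expected that density to collect at C3, which is probably mistaken, since a donor on C6 mainly enriches C4. The forecaster mistakenly thought that the strongest orbital coefficient on the alkene would lie at C5, whereas the cyano group puts the larger LUMO coefficient on C9. On the forecaster's premises C3 should pair with C5, and the mismatched pairing should give the meta paths higher barriers. The forecaster expected that the cyano group would make an attractive contact with the diene in the endo approach. The exo approach would lose that contact, and the split between para and meta should exceed the split between endo and exo. The forecaster expected that the barriers would rise in the order endo para, exo para, endo meta, exo meta.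

The level is ωB97M-V/def2-TZVP//B3LYP-D3(BJ)/def2-SVP in the gas phase and the energies are given in electronic energy, unless something else is named; a barrier is counted from the separated molecules. As to the sequence of the four paths, the blind forecast that the barriers would rise in the order the endo para path, the exo para path, the endo meta path and the exo meta path stays open: the calculation does not settle it: in rising order of the barrier in electronic energy above the separated molecules at ωB97M-V/def2-TZVP//B3LYP-D3(BJ)/def2-SVP in the gas phase: the endo para path, 18.2 kcal/mol, and the exo para path, 18.5 kcal/mol, and the endo meta path, 19.1 kcal/mol, and the exo meta path, 19.2 kcal/mol, about the same.

Where do the four transition states stand between the two sides? That question needs a yardstick: the charges are IAO charges and the bond orders are of Wiberg's kind, in the IAO basis, at B3LYP-D3(BJ)/def2-SVP. The transition state is early in all four paths. Each path can now be examined by its two new bonds. Take the endo para path: C3-C5 has covered 27% of the way to its product bond order at the transition state of the endo para path, and C4-C9 has covered 42% of the way to its product bond order. The exo para path needs the same check. C3-C5 has covered 27% of the way to its product bond order at the transition state of the exo para path, and C4-C9 has covered 44% of the way to its product bond order. At the transition state of the exo para path, C3-C5 is less advanced than C4-C9.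

What of the meta branch, where the partners of the new bonds are swapped? C3-C9 has covered 37% of the way to its product bond order at the transition state of the endo meta path, and C4-C5 has covered 33% of the way to its product bond order. At the transition state of the endo meta path, C3-C9 and C4-C5 are about equally far along. For the remaining path, C3-C9 has covered 39% of the way to its product bond order at the transition state of the exo meta path, and C4-C5 has covered 30% of the way to its product bond order.

Do the two alkene carbons carry the same charge at these saddle points? The endo para path has C5 with a charge of -0.22 e at the transition state of the endo para path and C9 with a charge of -0.11 e. The exo para path has C5 with a charge of -0.23 e at the transition state of the exo para path and C9 with a charge of -0.10 e. The endo meta path has C5 with a charge of -0.19 e at the transition state of the endo meta path and C9 with a charge of -0.14 e. The exo meta path has C5 with a charge of -0.20 e at the transition state of the exo meta path and C9 with a charge of -0.12 e.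

Can any one path be singled out by its barrier? The barrier in electronic energy above the separated molecules at ωB97M-V/def2-TZVP//B3LYP-D3(BJ)/def2-SVP in the gas phase of the exo para path and that of the endo para path lie 0.3 kcal/mol apart, which counts as about the same. The endo para path and the exo para path lie too close to name a winner. And across the divide between para and meta? The barrier in electronic energy above the separated molecules at ωB97M-V/def2-TZVP//B3LYP-D3(BJ)/def2-SVP in the gas phase of the endo para path and that of the endo meta path lie 0.9 kcal/mol apart, which counts as about the same. For the exo meta path, the barrier in electronic energy above the separated molecules at ωB97M-V/def2-TZVP//B3LYP-D3(BJ)/def2-SVP in the gas phase of the exo meta path and that of the endo para path lie 1.0 kcal/mol apart, which counts as about the same. The four paths show a range of 1.0 kcal/mol between the lowest and the highest value of the barrier in electronic energy above the separated molecules at ωB97M-V/def2-TZVP//B3LYP-D3(BJ)/def2-SVP in the gas phase in the series.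

One question remains, the energy between the two sides of the reaction. In rising order of the reaction energy in electronic energy between the separate, relaxed molecules of the two sides at ωB97M-V/def2-TZVP//B3LYP-D3(BJ)/def2-SVP in the gas phase: the endo para path, -50.9 kcal/mol, and the endo meta path, -50.8 kcal/mol, and the exo meta path, -50.8 kcal/mol, and the exo para path, -50.8 kcal/mol, about the same.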